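Which bonds have to be made and which broken in `C[C:4]1(C)[S:3][CH:1]=[CH:2][CH:8]=[C:7]1c1ccccn1>>C[C:4](C)=[C:7](c1ccccn1)/[CH:8]=[CH:2]\[CH:1]=[S:3]`? S3-C4 is the one that breaks, and no new pair of atoms gets joined. The step drawn here, read from left to right, is a six-electron ring opening of a 2H-thiopyran, in which the bond from sulfur to the saturated ring carbon breaks, to an open-chain thiocarbonyl compound with a cis middle double bond.

What do you find on the left? A six-membered ring of one sulfur and five carbons, whose two double bonds are joined by one single bond. Now read the labels: S3 is bonded to C1 and C4, C4 carries two methyl groups and is bonded to C7, and C7 carries a pyridine ring, attached through the ring carbon next to its nitrogen.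

And on the right? You find an open chain that runs from S3 through C1, C2, C8 and C7 to C4. S3 is the terminal sulfur of the thiocarbonyl group at C1, and C1 carries one hydrogen. C4, with its two methyl groups, forms the other end of the chain. Where does the pyridine ring stand now? It is on C7, a carbon bonded to C8 and doubly bonded to C4.

What becomes of the other bonds? S3-C1 rises to a double bond, C4-C7 rises to a double bond, and C8-C2 rises to a double bond. C7-C8 drops to a single bond, and C2-C1 drops to a single bond.

All energies are electronic energies in the gas phase; the two levels differ in how the energy is computed, not in the structures: the geometries are those of B3LYP-D3(BJ)/def2-SVP; reaction energies are differences between the reactant and the product, each at its lowest located minimum. For this step the calculation gives a reaction energy of 18.1 kcal/mol at B3LYP-D3(BJ)/def2-SVP and of 21.1 kcal/mol at ωB97M-V/def2-TZVP; the shift is +3.0 kcal/mol. Within the class, over 290 counted steps, the same change of level shifts the reaction energy by +5.6 kcal/mol in the median, by +3.8 kcal/mol to +7.0 kcal/mol in eight of ten; among those counted, this step lies under that span. Given a further step of the class, the reaction energy at ωB97M-V/def2-TZVP is estimated as the one at B3LYP-D3(BJ)/def2-SVP plus 5.6 kcal/mol, give or take 1.8 kcal/mol, that span's farthest reach from its median; what the margin covers is the shift's spread among the counted steps, not the error of either level. Applied to this step, the rule turns 18.1 kcal/mol into 23.7 kcal/mol (plus 5.6 kcal/mol), where ωB97M-V/def2-TZVP gives 21.1 kcal/mol, a gap of 2.6 kcal/mol, outside the margin.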